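Here is today's reaction, drawn in its bromo form: `Br[C:2]([CH:5]=[CH2:8])=[CH2:7].O=[N+]([O-])[C:6]#[C:4]C(F)(F)F>>O=[N+]([O-])[C:6]1=[C:4](C(F)(F)F)[CH2:7][C:2](Br)=[CH:5][CH2:8]1`. The bonds you have to make are C8-C6 and C7-C4, and no bond is drawn as broken. What else changes in the drawing? C5-C2 rises to a double bond, C8-C5 drops to a single bond, and C2-C7 drops to a single bond. C6-C4 is a triple bond on the left of the arrow and a double bond on the right. Now walk round the new ring with your finger: C6, C4, C7, C2, C5, C8, and back to C6. At the transition state the reacting atoms form a ring of six atoms, and you can say that of all five members of this series. The labels run alike in all of them.

Who brings which atoms? C7 and C8 are the two methylene ends of the chain in `Br[C:2]([CH:5]=[CH2:8])=[CH2:7]`. C6 and C4 are the two carbons of the triple bond in `O=[N+]([O-])[C:6]#[C:4]C(F)(F)F`, and that molecule stays the same in every member. Read its groups off the drawing: the nitro group stands on C6 and the trifluoromethyl group on C4. C8 therefore joins the carbon with the nitro group, and C7 joins the carbon with the trifluoromethyl group.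

What changes from member to member? One group, the one on C2. Alongside the bromo compound `[CH2:8]=[CH:5][C:2](=[CH2:7])Br`, you have the cyano member `[CH2:8]=[CH:5][C:2](=[CH2:7])C#N`, the phenyl member `[CH2:8]=[CH:5][C:2](=[CH2:7])c1ccccc1`, the methyl member `[CH2:8]=[CH:5][C:2](=[CH2:7])C` and the 4-fluorophenyl member `[CH2:8]=[CH:5][C:2](=[CH2:7])c1ccc(F)cc1`. Where does that group sit relative to the reacting atoms? C2 is an inner carbon of the chain. It is bonded directly to C7, with C5 between it and C8, and it takes up no new bond itself. The group thus stands right beside one of the two sites of bonding and one atom further from the other.

How would you sort the five as drawn? Take the atom bonded to C2. It is bromine in the bromo member and carbon in the other four. Among those four, the phenyl and 4-fluorophenyl members both carry a ring on C2, and they differ by one fluorine on the ring carbon opposite the point of attachment. The methyl member carries a single carbon with its hydrogens, and the cyano member a carbon tied to nitrogen by a triple bond.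

So two questions stand open. How high is the barrier in each member, and what else changes from member to member along with it?

For the energies, energies are given in electronic energy at ωB97M-V/def2-TZVP//B3LYP-D3(BJ)/def2-SVP in the gas phase and a barrier is counted from the separated molecules, unless something else is named. The highest barrier in electronic energy above the separated molecules at ωB97M-V/def2-TZVP//B3LYP-D3(BJ)/def2-SVP in the gas phase in the series is 11.3 kcal/mol, for the cyano member. Next to it stands a barrier for the bromo member of 9.6 kcal/mol in electronic energy above the separated molecules at ωB97M-V/def2-TZVP//B3LYP-D3(BJ)/def2-SVP in the gas phase. Then, the barrier in electronic energy above the separated molecules at ωB97M-V/def2-TZVP//B3LYP-D3(BJ)/def2-SVP in the gas phase for the methyl member, 8.0 kcal/mol, is higher than that for the phenyl member, 6.6 kcal/mol. The remaining member has a barrier for the 4-fluorophenyl member of 7.0 kcal/mol in electronic energy above the separated molecules at ωB97M-V/def2-TZVP//B3LYP-D3(BJ)/def2-SVP in the gas phase. The series as a whole spans a range of 4.7 kcal/mol between the lowest and the highest value of the barrier in electronic energy above the separated molecules at ωB97M-V/def2-TZVP//B3LYP-D3(BJ)/def2-SVP in the gas phase in the series.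

How far have the new bonds come when the system reaches the saddle point? Here the bond orders are of Wiberg's kind, in the IAO basis, at B3LYP-D3(BJ)/def2-SVP. The transition state is early in all five members. Two examples: on average the two forming bonds stand at 21% of their change in bond order at the transition state of the bromo member, and on average the two forming bonds stand at 19% of their change in bond order at the transition state of the phenyl member.

How evenly do the two new bonds change in each member? The calculation has a synchronicity of 0.83 at the transition state of the cyano member, a synchronicity of 0.79 at the transition state of the bromo member and a synchronicity of 0.75 at the transition state of the methyl member. Beside them stand a synchronicity of 0.66 at the transition state of the phenyl member and a synchronicity of 0.63 at the transition state of the 4-fluorophenyl member.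

Now take the distances one at a time, beginning with C8-C6. In rising order of the length of C8-C6 at the transition state: the cyano member, 2.47 Å, and the bromo member, 2.48 Å, about the same; the methyl member, 2.52 Å; the phenyl member, 2.59 Å, and the 4-fluorophenyl member, 2.60 Å, about the same. Does the C8-C6 distance go along with the barrier here?

Among the five members, in every pair that differs in both, the lower barrier in electronic energy above the separated molecules at ωB97M-V/def2-TZVP//B3LYP-D3(BJ)/def2-SVP in the gas phase goes with the longer C8-C6 distance at the transition state; in one further pair the barrier differs though that distance does not.

Now the C7-C4 distances. The optimised structures have a C7-C4 distance of 2.32 Å at the transition state of the cyano member, a C7-C4 distance of 2.32 Å at the transition state of the bromo member and a C7-C4 distance of 2.29 Å at the transition state of the methyl member. Beside them you find a C7-C4 distance of 2.27 Å at the transition state of the phenyl member and a C7-C4 distance of 2.25 Å at the transition state of the 4-fluorophenyl member. Does the C7-C4 distance go along with the barrier here?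

Among the five members, in every pair that differs in both, the lower barrier in electronic energy above the separated molecules at ωB97M-V/def2-TZVP//B3LYP-D3(BJ)/def2-SVP in the gas phase goes with the shorter C7-C4 distance at the transition state; in four further pairs the barrier differs though that distance does not.

Now the reaction energies, from the two starting molecules to the ring product. For the group on C2 with its triple bond, the calculation arrives at a reaction energy for the cyano member of -85.1 kcal/mol in electronic energy between the separate, relaxed molecules of the two sides at ωB97M-V/def2-TZVP//B3LYP-D3(BJ)/def2-SVP in the gas phase. Next stands a reaction energy for the bromo member of -86.1 kcal/mol in electronic energy between the separate, relaxed molecules of the two sides at ωB97M-V/def2-TZVP//B3LYP-D3(BJ)/def2-SVP in the gas phase. Then comes a reaction energy for the methyl member of -87.3 kcal/mol in electronic energy between the separate, relaxed molecules of the two sides at ωB97M-V/def2-TZVP//B3LYP-D3(BJ)/def2-SVP in the gas phase. Beside it you have a reaction energy for the phenyl member of -87.3 kcal/mol in electronic energy between the separate, relaxed molecules of the two sides at ωB97M-V/def2-TZVP//B3LYP-D3(BJ)/def2-SVP in the gas phase. And there remains a reaction energy for the 4-fluorophenyl member of -87.2 kcal/mol in electronic energy between the separate, relaxed molecules of the two sides at ωB97M-V/def2-TZVP//B3LYP-D3(BJ)/def2-SVP in the gas phase. Does the reaction energy go along with the barrier here?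

Among the five members, in every pair that differs in both, the lower barrier in electronic energy above the separated molecules at ωB97M-V/def2-TZVP//B3LYP-D3(BJ)/def2-SVP in the gas phase goes with the lower reaction energy between the separate, relaxed molecules of the two sides; in two further pairs the barrier differs though the reaction energy does not.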